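On seeing the two structures, the forecaster thought of an insertion of the enol double bond into the single bond beside the carbonyl group. The reactants are `O[CH:3]=[CH2:9]` and `C#C[C:6](=O)[CH:4]=C`, and the product is `C#C[C:6](=O)[CH2:9][CH:3](O)[CH:4]=C`. What must change can be read from the drawings. C3-C4 forms. C9-C6 forms. C6-C4 breaks. The four labelled carbons make a ring of four atoms at the saddle point.

How high a barrier would such a step have? The forecaster reasoned that an ordinary carbon-carbon single bond cut open by an alkene in a four-membered ring should cost a great deal. It reasoned that the hydroxyl group on C3 could push electron density toward C9, so that C9 would attack the carbonyl carbon C6. It thought that the carbonyl group and the alkyne could take up charge building at C6, and, mistakenly, that C4 bears a vinyl group that could steady whatever character develops there; C4 is itself part of the vinyl group. The forecaster judged that these helpers would ease the climb but could not make the step easy.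

How long would the changing bonds be at the transition state? The forecaster expected C6-C4 to be clearly stretched there. It expected C3-C4 to be still long. The forecaster concluded that bonds partly made and partly broken in like measure should give a central transition state.

What has to be known before any number is trusted? Whose numbers they are, and what the words mean. Bond orders and charges are ours, at B3LYP-D3(BJ)/def2-SVP on the geometries of the RGD1 data set; the energies are that set's own, at B3LYP-D3/TZVP; the set assigned the saddle point to this reaction with a trained classifier, and it reports no path followed from it at a DFT level. On the energies, barriers are counted from the separate reactants, each as the data set optimised it on its own; unless something else is named they are given in electronic energy, in the gas phase, at B3LYP-D3/TZVP. On the other quantities, by bond order is meant the Wiberg bond order in the IAO basis, by charge the IAO charge, at B3LYP-D3(BJ)/def2-SVP on the data set's geometries.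

What does the ring look like at the saddle point? The calculation gives lengths of 2.13 Å for C3-C4 and 1.64 Å for C9-C6 and 1.74 Å for C6-C4 at the transition state. How much bonding goes with these distances? The calculation finds a bond order of 0.31 for C3-C4, a bond order of 0.77 for C9-C6 and a bond order of 0.66 for C6-C4. The enol double bond takes part as well, and the calculation gives a bond order of 1.09 for C3-C9. How far has each bond come? On the two forming bonds: C3-C4 has made 30% of its change in bond order, and C9-C6 has made 80% of its change in bond order. On the breaking bond: C6-C4 has made 36% of its change in bond order. Across the ring, the three forming and breaking bonds have made 49% of their change in bond order on average.

Where does the charge sit on the four ring atoms? The calculation places a charge of -0.32 e on C9 and a charge of 0.32 e on C6. On the other pair it places a charge of 0.22 e on C3 and a charge of -0.21 e on C4.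

Now the energies. The calculation gives a barrier in electronic energy at B3LYP-D3/TZVP in the gas phase (above the separate reactants, each as the data set optimised it on its own) that comes to 60.9 kcal/mol. Where does the product stand? The calculation gives a -20.1 kcal/mol reaction energy in electronic energy at B3LYP-D3/TZVP in the gas phase (between the molecules of the two sides, each as the data set optimised it on its own). For the way back it gives a reverse barrier of 81.0 kcal/mol in electronic energy at B3LYP-D3/TZVP in the gas phase (above the product as the data set optimised it on its own).

What became of each item of the forecast? On the barrier: the blind forecast of 55.0 kcal/mol for the barrier in electronic energy at B3LYP-D3/TZVP in the gas phase (above the separate reactants, each as the data set optimised it on its own) lies 5.9 kcal/mol under the calculated value. On the forming bond C3-C4: the blind forecast of 2.20 Å for C3-C4 at the transition state is 0.07 Å longer than the calculated value and counts as a hit. On the breaking bond C6-C4: the forecast of 2.02 Å for C6-C4 is 0.28 Å longer than the calculated value. On the look of the saddle point: the blind forecast that the transition state would be central holds: the saddle point is central.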